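What has to be made and what has to be broken, bond by bond, in `[CH3:7][OH:8].COC[C:1](c1cccc(C(F)(F)F)c1)=[O:5]>>[CH2:7]=[O:8].COC[C@@H:1](c1cccc(C(F)(F)F)c1)[OH:5]`?

The step drawn here, read from left to right, is an uncatalysed transfer of two hydrogens from an alcohol to a carbonyl group.

H7-C1 and H8-O5 are the two bonds to make; H7-C7 and O8-H8 are the two to break. Beyond these four, two bonds change their order: C7-O8 rises to a double bond, and C1-O5 drops to a single bond.

Let us take the molecules one at a time. The alcohol is methanol, `[CH3:7][OH:8]`. Its carbon, C7, bears O8, H7 and two further hydrogens that stand on no list of changing bonds. O8 bears C7 and H8, and nothing else. The two hydrogens in question therefore sit on neighbouring atoms of methanol, H7 on carbon and H8 on oxygen.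

The carbonyl compound is the ketone `COC[C:1](=[O:5])c1cccc(C(F)(F)F)c1`. Its carbonyl carbon, C1, carries O5 by a double bond and has two carbon substituents. One is a methylene group, which bears a methoxy group through the methoxy oxygen. The other is a benzene ring, six-membered as drawn, with a trifluoromethyl group meta to the ring carbon joined to C1. O5 bears C1 and nothing else. Neither molecule has a formal charge on any atom.

Now the products. The new alcohol, `COC[C@H:1]([OH:5])c1cccc(C(F)(F)F)c1`, has the former H7 on C1 and the former H8 on O5. C1 now bears the hydroxyl oxygen O5, the former H7, the methylene group and the ring: four different groups, which make it a stereocentre, drawn here in one configuration. The other product is formaldehyde, `[CH2:7]=[O:8]`, in which C7 bears O8 by a double bond and keeps its two further hydrogens.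

B3LYP-D3(BJ)/def2-SVP for energies, geometries and harmonic frequencies alike, ideal gases at 298.15 K and 1 atm each; in this class two molecules meet at the saddle point, and barriers count from the separated molecules.

The Gibbs free energy of activation is the electronic barrier plus the changes in zero-point energy and thermal enthalpy, plus the entropy term, which is minus the temperature times the change in entropy.

22.0 kcal/mol in electronic energy, 30.9 kcal/mol in free energy: a correction of +8.9 kcal/mol.

By itself the entropy term is +12.7 kcal/mol: two molecules that moved freely are one unit at the saddle point, and that motion is now vibration.

Over 91 counted reactions of the class: a median of +9.7 kcal/mol, +8.9 kcal/mol to +10.4 kcal/mol for four in five; here it lies at the lower end of that range.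

Among these reactions a correction of +9.7 kcal/mol brought the electronic barrier to the one in free energy, within a margin of 0.8 kcal/mol, in at least four cases in five.

Here: 22.0 kcal/mol plus 9.7 kcal/mol makes 31.7 kcal/mol, against 30.9 kcal/mol computed: 0.8 kcal/mol apart, inside the margin. This step's electronic barrier is better taken from ωB97M-V/def2-TZVP, which on the same geometries gives 30.7 kcal/mol.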